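`O=[N+]([O-])/[CH:9]=[CH:2]/[CH:5]=[CH2:8].C[C:3](C)=[CH:4]C=O`

Ring of six reacting atoms: C8, C5, C2, C9, C3, C4. The nitro member as drawn: `O=[N+]([O-])/[CH:9]=[CH:2]/[CH:5]=[CH2:8].C[C:3](C)=[CH:4]C=O>>C[C:3]1(C)[C@H:9]([N+](=O)[O-])[CH:2]=[CH:5][CH2:8][C@@H:4]1C=O`. Two bonds form, C8-C4 and C9-C3. C5-C2 rises to a double bond, while C8-C5, C2-C9 and C4-C3 each drops to a single bond. The nitro group sits on C9, at one end of the diene `[CH2:8]=[CH:5]/[CH:2]=[CH:9]/[N+](=O)[O-]`; C8 is the methylene end at the other. The other reactant, `C[C:3](C)=[CH:4]C=O`, has a formyl group on C4 and two methyl groups on C3. The bromo member keeps all of that and carries bromine on C9 in place of the nitro group: `[CH2:8]=[CH:5]/[CH:2]=[CH:9]/Br`. The one change sits directly on a reacting atom: C9 takes on the new bond to C3.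

What does the swap do to the barrier? Which new bond does it touch, C9-C3 at the changed atom or C8-C4 at the other end of the diene? What happens at C8 and C9 themselves? And where does each step end?

What follows is electronic energy at ωB97M-V/def2-TZVP on geometries from B3LYP-D3(BJ)/def2-SVP in the gas phase, with each barrier counted from the separated molecules, wherever nothing else is named. On the barrier, the calculation says that from the nitro member to the bromo member the barrier in electronic energy above the separated molecules at ωB97M-V/def2-TZVP//B3LYP-D3(BJ)/def2-SVP in the gas phase goes up by 1.8 kcal/mol, from 19.5 kcal/mol to 21.3 kcal/mol.

Now the two transition states, beginning with the bond at the changed atom, C9-C3. By bond order is meant the Wiberg bond order in the IAO basis, by charge the IAO charge, at B3LYP-D3(BJ)/def2-SVP. Take that bond in each member: C9-C3 has covered 31% of the way to its product bond order at the transition state of the nitro member, while C9-C3 has covered 36% of the way to its product bond order at the transition state of the bromo member. Within the bromo member, how do the two new bonds stand against each other? C9-C3 and C8-C4 are about equally far along at the transition state of the bromo member. Then C8-C4 at the other end of the diene, set side by side across the members: the two members are about the same in the share of its change in bond order that C8-C4 has made and the charge on C4, all at the transition state. And the position of the saddle point on the path? The transition state is early in both members.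

Now charge, at the changed atom: the charge on C9 at the transition state of the bromo member, -0.20 e, is more negative than that at the transition state of the nitro member, -0.12 e. At C8, the charge on C8 at the transition state of the nitro member, -0.21 e, is more positive than that at the transition state of the bromo member, -0.24 e. On C3, the atom that C9 is bonding to, the calculation has a charge of 0.10 e on C3 at the transition state of the nitro member next to a charge of 0.08 e on C3 at the transition state of the bromo member.

Where each step ends, in the calculation: the reaction energy in electronic energy between the separate, relaxed molecules of the two sides at ωB97M-V/def2-TZVP//B3LYP-D3(BJ)/def2-SVP in the gas phase for the nitro member, -42.1 kcal/mol, is higher than that for the bromo member, -43.5 kcal/mol. A second pair of barriers to set beside the first: the barrier in electronic energy above the separated molecules at B3LYP-D3(BJ)/def2-SVP in the gas phase for the bromo member, 15.2 kcal/mol, is higher than that for the nitro member, 12.4 kcal/mol.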